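Eyes on the board, please, and read this slowly: `C=CCN1CC[C@H](C[N@H+:6](Cc2ccc3ccccc3n2)[C@:7](Oc2ccccc2)(OC(C)(C)C)[O-:2])C(C)(C)C1.[nH:11]1[c:4](cccc1)=[O:3]>>n1c2c(cccc2)ccc1C[N:6]([C@:7]([OH:2])(Oc1ccccc1)OC(C)(C)C)C[C@@H]1C(C)(CN(CC=C)CC1)C.c1[n:11][c:4](ccc1)[OH:3]`.

The forecaster thought at once of the pyridone as a bridge between the two charged sites of the substrate. The drawing shows a proton relay through 2-pyridone that turns a zwitterionic tetrahedral adduct into the neutral one.

What can you read straight off the drawing? In the substrate, N6 carries H6 and a formal positive charge, and O2 on C7 carries a formal negative charge. C7 also bears a phenoxy group and a tert-butoxy group. In the pyridone, H11 sits on N11 and O3 is double-bonded to C4. Two bonds form, O2-H11 and H6-O3, and two break, N6-H6 and N11-H11.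

Now, what should you make of the energy? The forecaster reasoned that separated charges on nearby atoms would be poorly stabilised in the gas phase. It concluded that collapse to the neutral form should be strongly downhill. The bridged pair should then sit in a shallow well. The forecaster argued that the three oxygens on C7 should also make the proton on N6 more acidic.

And which hydrogen should move first? The forecaster pictured H11 moving first, pulled by the naked alkoxide O2. H11 should therefore be largely on O2 at the saddle. H6 should sit partway, its bond to N6 clearly stretched by the pull of O3. The forecaster guessed one figure for the barrier and one length each for N6-H6 and O2-H11.

Now let us turn to the calculation. The neural network potential OrbMol v2 produced the geometries and energies. Barriers count from the starting minimum, as gas-phase electronic energy; at the reactant end the molecules form a single complex.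

How high is the climb? The calculation shows a 6.4 kcal/mol barrier. The blind forecast of 3.0 kcal/mol for the barrier turned out 3.4 kcal/mol too low. For the step as a whole, you get a 1.0 kcal/mol reaction energy from the first minimum to the last, the products lying together as one complex. At this level and between these minima, the step is slightly uphill, so the guess of a strongly downhill collapse did not hold. Just one starting arrangement and conformer of the partners was followed.

Next, look at the transition state itself. How far have the bonds come there? Bond orders are of Wiberg's kind, computed with GFN2-xTB. For the two bonds that form, you read a bond order of 0.52 for O2-H11 at the saddle point and a bond order of 0.19 for H6-O3. For the two that break, you read a bond order of 0.70 for N6-H6 and a bond order of 0.34 for N11-H11. Beside them stand a bond order of 1.13 for C7-O2 and a bond order of 1.39 for O3-C4.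

What about the lengths? Take the proton on N6 and compare N6-H6 measuring 1.04 Å at the reactant end with N6-H6 at 1.10 Å in the transition structure. The guess of 1.25 Å for N6-H6 turned out 0.15 Å too long.

Turn to the ring nitrogen of the pyridone, where you meet N11-H11 measuring 1.04 Å in the path's first minimum. N11-H11 at the saddle, 1.38 Å, is longer than N6-H6, 1.10 Å.

Where does H6 end up? On O3, and here you can set H6-O3 measuring 1.49 Å in the transition structure beside an H6-O3 separation of 1.00 Å at the product end.

That leaves the oxygen of the substrate. What do you find on O2? Compare O2-H11 measuring 0.99 Å at the product end with O2-H11 at 1.14 Å in the transition structure. The forecast of 1.08 Å for O2-H11 proved 0.06 Å too short. The potential imitates ωB97M-V with def2-TZVPD. To match DFT on like steps, the energy of the saddle point was lowered by three tenths of a kcal/mol. The electronic energies hold no zero-point energy, while a hydrogen moves in this step.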